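How far along its path does the saddle point of this step lie, and where does that stand among the steps of its kind?

Let us begin at the reactant end of the path, before any bond has started to change, and read the reaction as drawn: `O=C[C:5]1=[C:1](c2ccccc2)[CH2:7][C:8](=[O:3])[CH2:2]1>>O=C[C:5]([C:1](c1ccccc1)=[CH2:7])=[CH2:2].[C-:8]#[O+:3]`. The step drawn here, read from left to right, is a cheletropic loss of carbon monoxide from a cyclic ketone to a diene.

Take the reactant atom by atom. The molecule `O=C[C:5]1=[C:1](c2ccccc2)[CH2:7][C:8](=[O:3])[CH2:2]1` is built on a five-membered ring of carbon atoms. Start the walk round that ring at C8, the carbonyl carbon, which is double-bonded to O3. Its two ring neighbours are the methylene carbons C7 and C2. C7 is joined to C1, C2 is joined to C5, and C1 and C5 share the one carbon-carbon double bond of the ring. Each methylene carbon therefore stands between the carbonyl carbon and one end of that double bond.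

Now look at what the reacting atoms carry. C1 bears a phenyl group and C5 bears a formyl group, each directly on a ring atom. Neither C1 nor C5 carries a hydrogen. C7 and C2 each carry two hydrogens and no other group. C8 has O3 and its two ring neighbours, and nothing else. The two methylene carbons thus differ as drawn in their neighbours: C7 stands next to the carbon with the phenyl group, and C2 stands next to the carbon with the formyl group.

Then read off what has to change. Two bonds break, C7-C8 and C2-C8, and these are the two bonds that tie the carbonyl carbon into the ring. C8 leaves with O3 as carbon monoxide, `[C-:8]#[O+:3]`, and C8-O3 goes from the double bond of the ring carbonyl to the triple bond drawn in that small molecule. In the rest of the skeleton, C7-C1 rises to a double bond, C5-C2 rises to a double bond, and C1-C5 drops to a single bond. The ring is gone, and one reactant has become two products. The larger product is the open-chain diene `[CH2:2]=[C:5](C=O)[C:1](=[CH2:7])c1ccccc1`, with C7 and C2 as its two methylene ends, the phenyl group still on C1 and the formyl group still on C5.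

At B3LYP-D3(BJ)/def2-SVP in the gas phase: electronic energies, counted from the minimum at the reactant end of the path; a bond's progress is the share made of its change in Wiberg bond order between the path's two ends. The barrier comes to 55.0 kcal/mol, the reaction energy to +31.8 kcal/mol. At the saddle point C7-C8 measures 2.26 Å (bond order 0.32) and C2-C8 measures 2.06 Å (bond order 0.44). On the mean the two breaking bonds have come 61% of their way at the saddle point; the 333 steps of its class computed alike show a median of 58%, eight of ten between 56% and 60%: this step lies at the upper edge of that span, within a point of its end. Halved at the median of their reaction energies, +28.4 kcal/mol, these steps show a median of 57% at the saddle points of the less uphill half and of 58% in the other half: within a point of each other: in this class the two halves do not part; this step is of the more uphill half. Beside two other classes computed alike, from the most downhill on, each with its median reaction energy and the median of how far the bonds have come at its saddle points: 410 steps of the kind a 1,3-dipolar cycloaddition of a nitrile sulfide to an alkene: -33.6 kcal/mol, 27%; 54 steps of the kind a ring closure of an alpha-diazoimine to a 1,2,3-triazole: -22.4 kcal/mol, 20%; this step's own class, 333 steps: +28.4 kcal/mol, 58%. In this step's class the bonds have come within 2 points of the class's median in eight of ten or more of the steps: so much to allow for on a next step of the class. With the geometries unchanged, a better level, ωB97M-V/def2-TZVP, gives this step a reaction energy of +26.6 kcal/mol. At ωB97M-V/def2-TZVP the median reaction energy for this step's class would be about +24 kcal/mol in place of +28.4 kcal/mol. At ωB97M-V/def2-TZVP the median reaction energy for the 1,3-dipolar cycloaddition of a nitrile sulfide to an alkene would be about -44 kcal/mol in place of -33.6 kcal/mol.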